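`COC(=O)[C@:5]12[C@@](C)(CO)C[C@H:9]([CH:8]=[N:1]1)[N:2]=[N:7]2>>COC(=O)[C:5]1=[N:1][CH:8]=[CH:9]C[C@]1(C)CO.[N:2]#[N:7]`

`COC(=O)[C@@:5]12[C@](C)(C=O)C[C@@H:9]([CH:8]=[N:1]1)[N:2]=[N:7]2>>COC(=O)[C:5]1=[N:1][CH:8]=[CH:9]C[C@@]1(C)C=O.[N:2]#[N:7]`

Taken from left to right as drawn, each of the two reactions is a retro-Diels-Alder loss of dinitrogen from the bridged adduct of an azine and an alkene or allene.

The hydroxymethyl member and the formyl member differ in one group: a hydroxymethyl group in the former, a formyl group in the latter. On the left-hand side of each reaction stands a single bridged bicycle. Its bridgehead atoms are C5, which bears the ester group, and C9. One bridge consists of N1 and C8, joined by a double bond; a second consists of N7 and N2, also joined by a double bond; the third consists of a quaternary carbon and a methylene group. On the right-hand side stand two molecules: a six-membered ring and dinitrogen. The bond changes are the same in both members. C5-N7 and N2-C9 break. C5-N1 rises to a double bond, C9-C8 rises to a double bond, and C8-N1 drops to a single bond. N7-N2, a double bond on the left-hand side, is the triple bond of dinitrogen on the right-hand side. The ring atoms of the remaining product run in sequence from C5 through N1, C8 and C9 to the methylene carbon and the quaternary carbon. The changed group stands on that quaternary carbon on both sides of each reaction. This carbon is bonded directly to C5, which places the group next to an atom whose bonds change. The methylene carbon lies between the quaternary carbon and C9.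

Lower means more negative or less positive, and a lower member is named only where the two differ by more than 1.0 kcal/mol; reactants and products keep their gas-phase structures, and the solvent model is applied to these in a single-point calculation; one definition serves both members: right-hand side less left-hand side, taken between the separate, relaxed molecules of the two sides; the four reaction energies are electronic energies, computed at B3LYP-D3(BJ)/def2-SVP.

For the reaction energy in the gas phase the calculation returns -33.0 kcal/mol for the hydroxymethyl member and -34.6 kcal/mol for the formyl member; the formyl member's reaction energy is the lower of the two, by 1.6 kcal/mol.

The hydroxymethyl member has a reaction energy of -29.5 kcal/mol in a conductor-like polarizable continuum model of acetonitrile, the formyl member one of -31.5 kcal/mol; the two differ by 2.0 kcal/mol, with the formyl member the lower.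

The difference, the formyl member's reaction energy less the hydroxymethyl member's, is itself a reaction energy: that of a formal exchange, the formyl member's reaction run forwards and the hydroxymethyl member's run backwards.

From the gas phase to the conductor-like model of acetonitrile, +3.5 kcal/mol is the shift of the hydroxymethyl member's reaction energy and +3.1 kcal/mol that of the formyl member's: the difference goes from -1.6 kcal/mol to -2.0 kcal/mol, a change of 0.4 kcal/mol.

For this class the count runs over 416 pairs, which draw on 385 reactions: signs aside, the median is 2.4 kcal/mol for a reaction energy's shift and 0.3 kcal/mol for a difference's change, and 0.7 kcal/mol bounds the change in eight pairs out of ten; a lower member is named in the gas phase in 191 pairs; in the conductor-like model of acetonitrile that member stays lower in 157, gives way in none, and the call is too close in 34; this pair was itself counted for the class.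

On a further pair from this class, the difference in the conductor-like model of acetonitrile can be put equal to the one in the gas phase, a rule that is off by 0.7 kcal/mol or less eight times out of ten; in 157 of the 191 ranked pairs the lower member stays the same; a difference changes by 0.3 kcal/mol in the median, a reaction energy on its own shifts by 2.4 kcal/mol: at least twice as much; the counts compare one setting with the other and give no verdict on the continuum model.

This pair's own difference changes by 0.4 kcal/mol between the two settings, within the rule's 0.7 kcal/mol; and the formyl member keeps the lower reaction energy from the gas phase to the conductor-like model of acetonitrile.

How often such an estimate holds was counted on some computed cases of the class; for further cases it may hold less often.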